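`CCC[C:2]1=[CH:11][CH2:9][CH:8]=[C:10](C)[CH2:3]1`

H9-H3, H9-C9 and C3-H3 are the bonds to look at in `CCC[C:2]1=[CH:11][CH2:9][CH:8]=[C:10](C)[CH2:3]1>>CCC[c:2]1[cH:11][cH:9][cH:8][c:10](C)[cH:3]1.[H][H]`. The step drawn here, read from left to right, is a loss of dihydrogen from a cyclohexa-1,4-diene to an arene. On the left stands a single molecule, the diene `CCC[C:2]1=[CH:11][CH2:9][CH:8]=[C:10](C)[CH2:3]1`, built on a six-membered carbon ring. A propyl chain sits on C2 and a methyl group on C10. C9 and C3 are the two ring methylene carbons, across the ring from each other, and each carries two hydrogens and no carbon substituent. H9 is one of the pair on C9, and H3 is one of the pair on C3. On the right stand two molecules: the arene `CCC[c:2]1[cH:11][cH:9][cH:8][c:10](C)[cH:3]1` and dihydrogen `[H][H]`. The one new bond is H9-H3, which joins a hydrogen from each methylene carbon. H9-C9 and C3-H3 break, and C9 and C3 each bear one hydrogen in the arene. C9-C11, C9-C8, C2-C3 and C3-C10 are drawn single in the diene and gain double-bond character in the arene. C11-C2 and C10-C8 are drawn double in the diene, and in the arene every ring bond is drawn alike.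

The class is one in which one molecule becomes two; both reaction energies are differences between the separate, relaxed molecules of the two sides, product side less reactant side; a single level serves throughout, B3LYP-D3(BJ)/def2-SVP in the gas phase, for geometries and harmonic frequencies too; 298.15 K, every species an ideal gas at 1 atm. The electronic reaction energy of this step, 0.1 kcal/mol, becomes -15.2 kcal/mol in free energy: the correction amounts to -15.3 kcal/mol. The entropy term alone comes to -9.6 kcal/mol: two molecules move and turn freely where one did, and what was vibration is now free motion; the rest of the correction, -5.7 kcal/mol, is zero-point energy and thermal enthalpy. Taking every class together, over 8,144 computed steps in which one molecule becomes two, none larger than 24 non-hydrogen atoms, the median correction is -15.1 kcal/mol, four in five from -17.1 kcal/mol to -13.3 kcal/mol; a step of an unknown class can go by this: take 15.1 kcal/mol off its electronic reaction energy, give or take 2.0 kcal/mol. The margin is too narrow for some kinds of splitting, though, which take off about 18 kcal/mol. Counting this class alone, 117 steps give a median correction of -13.8 kcal/mol, four in five between -15.3 kcal/mol and -13.3 kcal/mol; this step lies at the lower end of that range. The reaction energy in free energy of a further step of this class is estimated by its electronic reaction energy less 13.8 kcal/mol, the margin being 1.5 kcal/mol (how far that range reaches from its median); it is the correction's spread that the margin measures: how accurate the reaction energy is at this level is another matter. This step by the coarser rule: -15.0 kcal/mol, against -15.2 kcal/mol from the calculation, a gap of 0.2 kcal/mol, inside that rule's margin of 2.0 kcal/mol. By the class's rule the estimate is 0.1 kcal/mol less 13.8 kcal/mol, or -13.7 kcal/mol: a gap of 1.5 kcal/mol to the computed -15.2 kcal/mol, inside that rule's margin of 1.5 kcal/mol; of the two the rule by the count of molecules lands nearer.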